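Start with what sits on the reacting atoms in this reaction: `C/[N:7]=[CH:9]/[CH:3]=[C:5](/c1cccnc1)[CH3:2]>>C[NH:7]/[CH:9]=[CH:3]\[C:5](c1cccnc1)=[CH2:2]`. C2 is a methyl carbon on C5. C5 also carries the pyridyl ring and is double-bonded to C3. C3 is joined to C9, and C9 is double-bonded to N7, which bears a methyl group of its own. Can you see what moves? H2 goes from one end of that chain to the other: H2-C2 breaks and H2-N7 forms. Now compare the two sides, and you will see the double bonds shift along the chain: C2-C5 rises to a double bond, C3-C9 rises to a double bond, C5-C3 drops to a single bond and C9-N7 drops to a single bond. The step drawn here, read from left to right, is a [1,5] sigmatropic shift of hydrogen from a methyl group, cis to the imine carbon and facing the lone pair of nitrogen, to the nitrogen of a 1-azadiene, giving a dienamine.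

What would you expect from the structures alone? The forecaster reasoned that nitrogen was a better hydrogen acceptor than carbon, so the barrier should sit a bit below that of an all-carbon shift. The forecaster mistook the carbon-hydrogen bond for the stiffer partner, though a nitrogen-hydrogen bond is the stiffer of the two. On that premise, it expected the carbon-hydrogen bond to stretch a good deal before N7 could accept H2, and so H2-C2 should change ahead of H2-N7. The forecaster expected one concerted event with the transition state near the middle of the path.

Now to the calculation. The level is B3LYP-D3(BJ)/def2-SVP in the gas phase, the energies are given in electronic energy and a barrier is counted from the minimum at the reactant end of the path, unless something else is named. By bond order is meant the Wiberg bond order in the IAO basis. Keep your eye on H2, between N7 and C2. The point at 8% of the stretch of the path in which the bonds change has an electronic energy at B3LYP-D3(BJ)/def2-SVP in the gas phase of 10.8 kcal/mol above the minimum at the reactant end of the path, with 1.81 Å for H2-N7 (bond order 0.08), 1.10 Å for H2-C2 (0.85).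

Where does the transition state lie? The transition state lies at 43% of the stretch of the path in which the bonds change. On its position, the blind forecast that the transition state would be central holds: judged by how far the bond changes have come at the transition state, 52% on average (under 40% early, over 60% late), the transition state is central; the per cent of the stretch says where it lies on the way, which is another measure. How high is it? The calculation gives a 27.6 kcal/mol barrier at ωB97M-V/def2-TZVP//B3LYP-D3(BJ)/def2-SVP in the gas phase, in electronic energy, above the minimum at the reactant end of the path. The path itself has a 24.4 kcal/mol barrier at B3LYP-D3(BJ)/def2-SVP in the gas phase, in electronic energy, above the minimum at the reactant end of the path. The blind forecast of 32.0 kcal/mol for the barrier in electronic energy above the minimum at the reactant end of the path at B3LYP-D3(BJ)/def2-SVP in the gas phase turned out 7.6 kcal/mol too high.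

Do H2-C2 and H2-N7 change together or one after the other? At the transition state, H2-C2 and H2-N7 are about equally far along. H2-C2 is half changed at 42% of the stretch of the path in which the bonds change, and H2-N7 is half changed at 43% of that stretch. The blind forecast that H2-C2 would change before H2-N7 along the path stays open: the calculation does not settle it. As for the shape of the path, the forecast that the path would run in one stage holds: along the path the bonds change in one stage.

Look once more at H2-N7 and H2-C2. The point at 77% of the stretch of the path in which the bonds change has an electronic energy at B3LYP-D3(BJ)/def2-SVP in the gas phase of 12.7 kcal/mol above the minimum at the reactant end of the path, with 1.03 Å for H2-N7 (bond order 0.80), 1.80 Å for H2-C2 (0.09). The path goes on beyond the point at 77% of that stretch: the energy there is still 10.2 kcal/mol above the minimum at the product end of the path. The calculation puts the step at a reaction energy of 2.5 kcal/mol at B3LYP-D3(BJ)/def2-SVP in the gas phase, in electronic energy, between the minima at the two ends of the path.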